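The groups around the reacting atoms can be read straight off the drawing: `CC(=O)[N-:6]/[N+:9](C)=[N:7]/C.C/[CH:3]=[CH:1]/CC#N>>CC(=O)[N:6]1[N:9](C)[N:7](C)[C@H:1](CC#N)[C@H:3]1C`. The step drawn here, read from left to right, is a 1,3-dipolar cycloaddition of an azimine to an alkene.

The azimine `C/[N:7]=[N+:9](\C)[N-:6]C(C)=O` is an open chain of three nitrogens. N6, at one end, carries the formal negative charge and an acetyl group, so a carbonyl carbon sits directly on that nitrogen. N9, in the middle, carries the formal positive charge and a methyl group. N7, at the other end, carries a methyl group of its own and is joined to N9 by a double bond. The alkene `C/[CH:3]=[CH:1]/CC#N` is drawn trans, with one hydrogen on each of its two double-bonded carbons. C3 bears a methyl group. C1 bears a cyanomethyl group, a methylene that carries the cyano group, so the nitrile carbon sits two bonds away from C1.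

Two bonds form in this step: N7-C1 forms, and N6-C3 forms. The nitrogen end with the methyl group thus meets the alkene carbon with the cyanomethyl group, and the nitrogen end with the acetyl group meets the alkene carbon with the methyl group. N7-N9 drops to a single bond, and C1-C3 drops to a single bond. The product `CC(=O)[N:6]1[C@H:3](C)[C@@H:1](CC#N)[N:7](C)[N:9]1C` holds a new five-membered ring of three nitrogens and two carbons, and it is drawn with no formal charges. C1 and C3 are now stereocentres, each bearing a ring nitrogen as a new neighbour.

Both barriers are electronic energies in the gas phase, counted from the separated molecules, on geometries from B3LYP-D3(BJ)/def2-SVP. The path computed for this step runs through the exo saddle point. 15.4 kcal/mol at M06-2X/def2-TZVP, 14.6 kcal/mol at ωB97M-V/def2-TZVP: this step's barrier moves by -0.8 kcal/mol between the two. In its class, 162 steps computed alike, the same change comes to -0.6 kcal/mol in the median and to between -1.4 kcal/mol and +0.2 kcal/mol in eight of ten: this step lies inside that span. For a next step of this class computed alike: add the class's median to the barrier at M06-2X/def2-TZVP and allow for 0.8 kcal/mol: in eight of ten or more of these steps the sum lay that near the barrier at ωB97M-V/def2-TZVP. This step's own sum, 14.8 kcal/mol, misses its barrier at ωB97M-V/def2-TZVP by 0.2 kcal/mol: within the allowance; taken as it is, the barrier at M06-2X/def2-TZVP misses that at ωB97M-V/def2-TZVP by 0.8 kcal/mol; this step is itself among the 162 steps counted.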